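Which bonds have to be made and broken in `C=[CH:9][NH:1]C.N[CH:7]=[O:2]>>C=[CH:9][O:2][CH:7](N)[NH:1]C`? N1-C7 and C9-O2 are new bonds, N1-C9 breaks, and C7-O2 drops to a single bond. By its class are meant the steps of two public data sets, computed anew, that share its pattern of bonds formed, broken and changed in order between the same elements.

What are the two molecules at the start? One is an enamine, `C=[CH:9][NH:1]C`. Its nitrogen, N1, carries a methyl group, one hydrogen and a vinyl group. The vinyl group is attached through C9, which carries one hydrogen and is double-bonded to a methylene end. The other molecule is formamide, `N[CH:7]=[O:2]`. Its carbon, C7, carries an amino group and one hydrogen and is double-bonded to O2, and O2 has no further neighbour.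

Where does the vinyl group stand at the end? It stands on oxygen. In the product, `C=[CH:9][O:2][CH:7](N)[NH:1]C`, C9 is bonded to O2 and N1 is bonded to C7. O2 now bears two carbons, C9 and C7. C7 now has four single bonds: to O2, to N1, to the amino group and to its hydrogen. N1 bears C7, its methyl group and its hydrogen.

What do the reacting atoms form at the saddle point? N1, C7, O2 and C9 form a ring of four atoms there.

Which parts stay outside the change? The methyl group, the amino group and the methylene end stand as drawn on both sides of the arrow. The carbon-carbon double bond at C9 also stands as drawn, and each hydrogen stays on its atom.

Counted from the separated molecules: electronic energies, gas phase, geometries from B3LYP-D3(BJ)/def2-SVP throughout. At M06-2X/def2-TZVP this step's barrier is 59.2 kcal/mol, at ωB97M-V/def2-TZVP 58.2 kcal/mol: a move by -1.0 kcal/mol. The class's own record, 121 steps computed alike: a median move of -1.0 kcal/mol, eight of ten from -2.4 kcal/mol to -0.1 kcal/mol: this step lies inside that span. For a next step of this class computed alike: add the class's median to the barrier at M06-2X/def2-TZVP and allow for 1.4 kcal/mol: in eight of ten or more of these steps the sum lay that near the barrier at ωB97M-V/def2-TZVP. For this step the sum is 58.2 kcal/mol and the barrier at ωB97M-V/def2-TZVP 58.2 kcal/mol: 0.0 kcal/mol apart, within the allowance; taken as it is, the barrier at M06-2X/def2-TZVP misses that at ωB97M-V/def2-TZVP by 1.0 kcal/mol; this step is one of the 121 steps counted.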